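`O=[N+]([O-])/[CH:5]=[CH:6]/[CH2:1][B:8]1OCCO1`

The bond B8-C5 has to be made and the bond B8-C1 has to be broken in `O=[N+]([O-])/[CH:5]=[CH:6]/[CH2:1][B:8]1OCCO1>>O=[N+]([O-])[C@H:5]([CH:6]=[CH2:1])[B:8]1OCCO1`. On the left, the boron atom B8 stands on C1, the methylene end of a chain of three carbons; C5, at the other end of that chain, carries the nitro group, and C6 lies between the two. On the right, B8 stands on C5, which now carries both the boron and the nitro group, and C1 has become a terminal carbon. In the drawing, C6-C5 drops to a single bond and C1-C6 rises to a double bond. C6 keeps its place in the middle of the chain, bonded to C1 and to C5 on both sides. So the atom that changes its carbon partner is B8, which passes from C1 to C5 across the chain.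

The ring around the boron has five atoms, the boron, two oxygens and two carbons, and it is drawn alike on both sides of the arrow. The nitro group is drawn alike on both sides as well.

The step drawn here, read from left to right, is a 1,3-borotropic shift of an allylboron compound.

Two conventions are needed for what comes next. Barriers are counted from the minimum at the reactant end of the path; unless something else is named they are given in electronic energy, in the gas phase, at B3LYP-D3(BJ)/def2-SVP. Charges are IAO charges and bond orders are Wiberg bond orders in the IAO basis.

What do the distances from B8 to C5 and to C1 look like on the way up to the transition state? At 24% of the stretch of the path in which the bonds change the electronic energy at B3LYP-D3(BJ)/def2-SVP in the gas phase is 27.7 kcal/mol above the minimum at the reactant end of the path, with B8-C5 at 2.31 Å (bond order 0.14), B8-C1 at 1.63 Å (0.80).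

Where does the transition state lie on the way of B8 from C1 to C5? The transition state comes at 50% of the stretch of the path in which the bonds change. The two forming and breaking bonds have made 52% of their change in bond order at the transition state, on average: by that measure (under 40% early, over 60% late) it is central; where it lies on the way, in per cent of the stretch, is another measure.

How high does B8 have to be carried to pass between C1 and C5? The climb comes to a 41.9 kcal/mol barrier in electronic energy above the minimum at the reactant end of the path at B3LYP-D3(BJ)/def2-SVP in the gas phase. Beside it stands a 41.2 kcal/mol barrier in electronic energy above the minimum at the reactant end of the path at ωB97M-V/def2-TZVP//B3LYP-D3(BJ)/def2-SVP in the gas phase.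

What remains of B8-C1, and what has become of B8-C5, at the close of the stretch in which the bonds change? At 100% of the stretch of the path in which the bonds change the electronic energy at B3LYP-D3(BJ)/def2-SVP in the gas phase is 19.1 kcal/mol above the minimum at the reactant end of the path, with B8-C5 at 1.57 Å (bond order 0.86), B8-C1 at 2.59 Å (0.07).

At 100% of that stretch the path is not yet at its end: the energy there lies 15.7 kcal/mol above the minimum at the product end of the path. The calculation gives a reaction energy in electronic energy between the minima at the two ends of the path at B3LYP-D3(BJ)/def2-SVP in the gas phase that comes to 3.4 kcal/mol.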